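Which groups sit on or next to the reacting atoms of `C=C[C:8](C(=O)OC)=[N+:4]=[N-:7].C1[CH:6]=[CH:5]1>>C=C[C@:8]1(C(=O)OC)[N:4]=[N:7][C@H:5]2C[C@@H:6]12`? In the diazo molecule, C8 bears a vinyl group and a methyl ester group, the ester joined through its carbonyl carbon. C8 carries no hydrogen, and its double bond runs to N4. N4 carries a formal positive charge and is double-bonded in turn to the end atom N7, which carries a formal negative charge. The other molecule is cyclopropene, a three-membered ring of C5, C6 and one methylene carbon. C5 and C6 share a double bond, and each of them bears one hydrogen. As drawn, from left to right, this step is a 1,3-dipolar cycloaddition of a diazo compound to an alkene.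

Which atoms of the two molecules become joined? The chain C8, N4, N7 has two ends, and the double bond between C5 and C6 has two ends. Two bonds form: C8-C6 and N7-C5. N4, the middle atom of the chain, takes no new partner.

What becomes of the bonds already present? C8-N4 drops to a single bond, and C6-C5 drops to a single bond. N4-N7 is drawn as a double bond on both sides of the arrow. No bond breaks as drawn, and the vinyl group, the ester group and the methylene carbon keep their own bonds unchanged.

What is new in the product, `C=C[C@:8]1(C(=O)OC)[N:4]=[N:7][C@H:5]2C[C@H:6]21`? A five-membered ring of C8, N4, N7, C5 and C6 now shares the C6-C5 bond with the three-membered ring. C8 is a quaternary centre bearing the vinyl group, the ester group, N4 and C6. C5 and C6 each keep one hydrogen and the methylene carbon, with N7 new on C5 and C8 new on C6. The formal charges on N4 and N7 are gone, and C8, C5 and C6 are drawn as stereocentres.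

Counted from the separated molecules; in this class two molecules meet at the saddle point; all at B3LYP-D3(BJ)/def2-SVP, geometries and harmonic frequencies too, as ideal gases at 298.15 K and 1 atm each. From electronic to Gibbs free energy a barrier adds three changes: zero-point energy, thermal enthalpy, and entropy times minus the temperature. 8.1 kcal/mol in electronic energy, 21.4 kcal/mol in free energy: a correction of +13.3 kcal/mol. The entropy term alone comes to +12.8 kcal/mol: at the saddle point two molecules move as one unit, and free motion has turned into vibration. Four in five of 641 counted reactions of the class show a correction from +13.4 kcal/mol to +15.5 kcal/mol, median +14.4 kcal/mol; here it lies under that range. Among these reactions a correction of +14.4 kcal/mol brought the electronic barrier to the one in free energy, within a margin of 1.1 kcal/mol, in at least four cases in five. Here: 8.1 kcal/mol plus 14.4 kcal/mol makes 22.5 kcal/mol, against 21.4 kcal/mol computed: 1.1 kcal/mol apart, inside the margin; the margin is the longer of that range's two sides from the median, so a reaction beyond the end nearer the median can still lie inside it.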